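The question: how does the step `[CH3:4][OH:3].CC(C)(Br)[CH:8]=[O:2]>>[CH2:4]=[O:3].CC(C)(Br)[CH2:8][OH:2]` run from its reactant end to its product end, where on the path does its transition state lie, and how high is its barrier?

As drawn, from left to right, this step is an uncatalysed transfer of two hydrogens from an alcohol to a carbonyl group.

The answer starts at the reactant end, with the two partners as drawn. In `[CH3:4][OH:3]` the carbon C4 carries H4 and is bonded to O3, and O3 carries H3. In `CC(C)(Br)[CH:8]=[O:2]` the carbon C8 is double-bonded to O2 and carries one hydrogen of its own, which keeps its place in the step as drawn. C8 is also joined to a carbon that bears the bromine and two methyl groups, and the bonds to that carbon are the same on both sides of the reaction.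

Comparing the two sides of the drawing gives the bonds that must change. H4 leaves C4 and ends on C8, and H3 leaves O3 and ends on O2. Two bonds form, H4-C8 and H3-O2. Two bonds break, H4-C4 and O3-H3. C4-O3 rises to a double bond, and C8-O2 drops to a single bond. On the right-hand side, `[CH2:4]=[O:3]` holds C4 and O3 as its carbonyl group, and `CC(C)(Br)[CH2:8][OH:2]` holds C8 and O2 in its alcohol group. So H4 moves between two carbons and H3 between two oxygens.

What remains open is what the calculation says of the energy and of these bonds on the way. Throughout, energies are given in electronic energy at B3LYP-D3(BJ)/def2-SVP in the gas phase, unless something else is named, and a barrier is counted from the complex of the two partners. Likewise, the bond orders are of Wiberg's kind, in the IAO basis.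

The atoms to look at on the climb are H4 and H3, with their old partners C4 and O3 and their new partners C8 and O2: in the calculation, at 27% of the stretch of the path in which the bonds change the electronic energy at B3LYP-D3(BJ)/def2-SVP in the gas phase is 19.2 kcal/mol above the complex of the two partners, with H4-C8 at 1.66 Å (bond order 0.13), H3-O2 at 1.49 Å (0.16), H4-C4 at 1.13 Å (0.81), O3-H3 at 0.99 Å (0.71).

Where does the transition state lie? The transition state comes at 48% of the stretch of the path in which the bonds change.

How far along are H4-C8, H3-O2, H4-C4 and O3-H3 at that point? The four forming and breaking bonds have made 50% of their change in bond order at the transition state, on average: by that measure (under 40% early, over 60% late) it is central; where it lies on the way, in per cent of the stretch, is another measure.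

How high is the barrier? The calculation gives a barrier of 31.0 kcal/mol in electronic energy above the complex of the two partners at B3LYP-D3(BJ)/def2-SVP in the gas phase. Beside it stands a barrier of 34.8 kcal/mol in electronic energy above the complex of the two partners at ωB97M-V/def2-TZVP//B3LYP-D3(BJ)/def2-SVP in the gas phase.

Along the path the bonds change in one stage.

H4 and H3 are again the atoms to look at, with the same four bonds: at 97% of the stretch of the path in which the bonds change the electronic energy at B3LYP-D3(BJ)/def2-SVP in the gas phase is 13.6 kcal/mol above the complex of the two partners, with H4-C8 at 1.11 Å (bond order 0.88), H3-O2 at 0.98 Å (0.77), H4-C4 at 1.88 Å (0.06), O3-H3 at 1.67 Å (0.10).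

At 97% of that stretch the path is not yet at its end: the energy there lies 8.1 kcal/mol above the minimum at the product end of the path. The calculation finds a reaction energy of 5.5 kcal/mol in electronic energy between the minima at the two ends of the path at B3LYP-D3(BJ)/def2-SVP in the gas phase.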